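These two ketenes carry an ethyl group and a chlorine, and each sits on or right beside a reacting atom: `CCC=[C:5]=[O:2].O=[C:3]=[CH:9]Cl>>CC/C=[C:5]1\[O:2][C:3](=O)[C@H:9]1Cl`. The step drawn here, read from left to right, is a [2+2] cycloaddition of two ketenes to a 4-alkylidene beta-lactone (the diketene type).

Take ethylketene. C5 is its central carbon, double-bonded to O2 on one side and on the other to an end carbon that bears the ethyl group and one hydrogen. That end carbon carries no label and gains no new bond, yet its ethyl group stands directly next to reacting atom C5.

Now chloroketene. Here the substituent stands on a reacting atom itself: C9 bears the chlorine and one hydrogen and is double-bonded to C3, the central carbon. C3 also holds an unlabelled oxygen by a double bond, and that oxygen takes no part in the bond changes.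

Two bonds form. C9-C5 joins carbon to carbon, linking the chlorine-bearing carbon to the central carbon of ethylketene. C3-O2 joins carbon to oxygen, linking the central carbon of chloroketene to the oxygen of ethylketene. C9-C3 drops to a single bond, and C5-O2 drops to a single bond.

The product contains a new four-membered ring of three carbons and one oxygen. C5 now bears a double bond outside the ring, to the carbon with the ethyl group. C3 is the carbonyl carbon of the lactone. C9 is a stereocentre bearing chlorine and hydrogen.

Counted from the separated molecules: electronic energies, gas phase, geometries from B3LYP-D3(BJ)/def2-SVP throughout. +1.4 kcal/mol: by so much this step's barrier moves from B3LYP-D3(BJ)/def2-SVP, 15.9 kcal/mol, to B3LYP-D3(BJ)/def2-TZVP, 17.3 kcal/mol. The 266 steps of its class computed alike show +2.5 kcal/mol in the median for that change, eight of ten between +1.2 kcal/mol and +3.4 kcal/mol: this step lies inside that span. A next step of this class computed alike: its barrier at B3LYP-D3(BJ)/def2-SVP plus the class's median, give or take 1.3 kcal/mol, is what to expect at B3LYP-D3(BJ)/def2-TZVP: it held in eight of ten or more of these steps. On this step itself 15.9 kcal/mol with the median added gives 18.4 kcal/mol, 1.1 kcal/mol from the 17.3 kcal/mol at B3LYP-D3(BJ)/def2-TZVP: within that allowance.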